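Here are the bonds to make and break in `N#CC[N:2]=[N+:8]=[N-:7].COC(OC)/[CH:3]=[CH:4]\C>>COC(OC)[C@@H:3]1[N:7]=[N:8][N:2](CC#N)[C@@H:4]1C`: N2-C4 forms, N7-C3 forms, N2-N8 drops to a single bond, and C4-C3 drops to a single bond. As drawn, from left to right, this step is a 1,3-dipolar cycloaddition of an azide to an alkene. Look at what sits where: N2 carries the methylene group with the cyano group on it, C3 carries the carbon with two methoxy groups, and C4 carries a methyl group. What do you get at the end? A ring of five atoms: C3, N7, N8, N2 and C4.

Now, how high is the barrier of this step? Is there one number for it, or several? Which kind of energy do you quote, and what happens to the number when you change that kind? Let us walk through it together.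

The level is ωB97M-V/def2-TZVP//B3LYP-D3(BJ)/def2-SVP in the gas phase, the energies are given in electronic energy and a barrier is counted from the separated molecules, unless something else is named. On that footing this saddle point has a barrier that comes to 17.9 kcal/mol above the separated molecules, in electronic energy at ωB97M-V/def2-TZVP//B3LYP-D3(BJ)/def2-SVP in the gas phase.

What does zero-point energy do? Going from electronic energy to electronic energy with zero-point energy at B3LYP-D3(BJ)/def2-SVP in the gas phase raises the barrier, counted from the separated molecules, by 1.4 kcal/mol. The same saddle point then has a barrier that comes to 19.3 kcal/mol above the separated molecules, in electronic energy with zero-point energy at ωB97M-V/def2-TZVP//B3LYP-D3(BJ)/def2-SVP in the gas phase.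

The next rung is enthalpy. The enthalpy of activation is the difference in enthalpy between the transition state and the separated reactants, with vibrational and thermal terms included. Here you find a barrier that comes to 18.5 kcal/mol above the separated molecules, in enthalpy at ωB97M-V/def2-TZVP//B3LYP-D3(BJ)/def2-SVP in the gas phase. Going from electronic energy to enthalpy at B3LYP-D3(BJ)/def2-SVP in the gas phase moves the barrier, counted from the separated molecules, by 0.6 kcal/mol: the two values count as about the same.

And free energy? Here you meet a barrier that comes to 33.9 kcal/mol above the separated molecules, in free energy (harmonic, 1 atm) at ωB97M-V/def2-TZVP//B3LYP-D3(BJ)/def2-SVP in the gas phase. Going from electronic energy to free energy (harmonic, 1 atm) at B3LYP-D3(BJ)/def2-SVP in the gas phase raises the barrier, counted from the separated molecules, by 16.0 kcal/mol.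

What about the low modes? Give them their own treatment and you read a barrier that comes to 33.9 kcal/mol above the separated molecules, in free energy (low modes after Grimme, 1 atm) at ωB97M-V/def2-TZVP//B3LYP-D3(BJ)/def2-SVP in the gas phase.

The standard state is the final item on your list. Move it and the harmonic route gives you a barrier that comes to 32.0 kcal/mol above the separated molecules, in free energy (harmonic, 1 M) at ωB97M-V/def2-TZVP//B3LYP-D3(BJ)/def2-SVP in the gas phase. Going from electronic energy to free energy (harmonic, 1 M) at B3LYP-D3(BJ)/def2-SVP in the gas phase raises the barrier, counted from the separated molecules, by 14.1 kcal/mol. The low-mode route gives you a barrier that comes to 32.0 kcal/mol above the separated molecules, in free energy (low modes after Grimme, 1 M) at ωB97M-V/def2-TZVP//B3LYP-D3(BJ)/def2-SVP in the gas phase.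

Where does the step lead? The step has a reaction energy that comes to -21.5 kcal/mol between the minima at the two ends of the path, in electronic energy at B3LYP-D3(BJ)/def2-SVP in the gas phase. The step also has a reaction energy that comes to -25.0 kcal/mol between the minima at the two ends of the path, in electronic energy at ωB97M-V/def2-TZVP//B3LYP-D3(BJ)/def2-SVP in the gas phase.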